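At the transition state of this step, how far has the ring carbon moved from each of its two nitrogens?

The step is drawn as `C[O:9][C@@:2]1(CC=O)[N:7]=[N:5]1>>C[O:9][C:2]CC=O.[N:7]#[N:5]`. The step drawn here, read from left to right, is a loss of dinitrogen from a diazirine to a carbene.

The reactant holds a three-membered ring of one carbon and two nitrogens, with a double bond between the nitrogens. The ring carbon, C2, also carries the methoxy group through O9 and a methylene group that leads on to the aldehyde group. C2-N7 and C2-N5 must both break. The two nitrogens leave as dinitrogen, drawn with a triple bond, and C2 stays with the methoxy group and the chain as the carbene centre. Several things stay open in the drawing. Do the two carbon-nitrogen bonds stretch to the same extent? Does anything happen at the oxygen on C2? What becomes of the charge on that carbon?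

The optimised reactant has a C2-N7 distance of 1.45 Å at the reactant end of the path and a C2-N5 distance of 1.46 Å. Along the path the ring opens to C2-N7 at 1.71 Å and C2-N5 at 2.01 Å at the transition state.

Distances alone leave the electronic side of the question untouched. By bond order is meant the Wiberg bond order in the IAO basis, by charge the IAO charge, at B3LYP-D3(BJ)/def2-SVP. The bond order of C2-N7 at the transition state, 0.68, is larger than that of C2-N5, 0.52. How far has each bond come on its way to breaking? C2-N7 has made 28% of its change in bond order at the transition state, and C2-N5 has made 44% of its change in bond order. Where between reactant and product does that place the structure? On average the two breaking bonds stand at 36% of their change in bond order, and this is an early transition state. Does the path pause anywhere on the way? The path runs in one stage.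

Two other bonds deserve a look at the same point, the link between the nitrogens and the one from the ring carbon to the methoxy oxygen. N7-N5 carries a bond order of 2.32 for N7-N5 at the transition state, and O9-C2 carries a bond order of 1.26 for O9-C2. As for the charge, the path starts from C2 with a charge of 0.33 e at the reactant end of the path and arrives at C2 with a charge of 0.15 e at the transition state.

How high is the climb to this structure, and where does the step end? Barriers are counted from the minimum at the reactant end of the path; unless something else is named they are given in free energy (low modes after Grimme, 1 M), in the gas phase, at M06-2X/def2-TZVP//B3LYP-D3(BJ)/def2-SVP. For this step the calculation gives a 28.9 kcal/mol barrier in free energy (low modes after Grimme, 1 M) above the minimum at the reactant end of the path at M06-2X/def2-TZVP//B3LYP-D3(BJ)/def2-SVP in the gas phase. The step ends with a reaction energy in free energy (low modes after Grimme, 1 M) between the minima at the two ends of the path at M06-2X/def2-TZVP//B3LYP-D3(BJ)/def2-SVP in the gas phase that comes to -6.1 kcal/mol.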